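Student: What goes on in the step `[H]/N=[CH:1]\[N:4]=C.C=[CH:6][NH:9]C>>[H]/N=[CH:1]\[NH:9]C.C=[N:4][CH:6]=C`, and how hard is it?

Tutor: The forecaster thought of a swap of partners with no hydrogen moving at all. N9 with its methyl group should pass to C1, and N4 should take its place on C6. Let us read the drawing slowly. Partner A is `[H]/N=[CH:1]\[N:4]=C`, which bears C1 and N4, and partner B is `C=[CH:6][NH:9]C`, which bears C6 and N9. In partner A, C1 has a double bond to a nitrogen carrying a hydrogen and a single bond to N4, and N4 has a double bond to a methylene end. In partner B, C6 has a double bond to a methylene end and a single bond to N9, and N9 carries a methyl group and a hydrogen. N9-C1 forms and C6-N4 forms, while C1-N4 breaks and N9-C6 breaks. The reacting atoms make a ring of four atoms at the transition state.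

The forecaster reasoned that an exchange through such a ring should be thermally difficult for a closed-shell system. It reasoned that the nitrogen lone pairs should soften this somewhat, but that C6 would be a poor site for a nitrogen to attack. The forecaster judged the two sides of the reaction to be roughly balanced, so it expected the transition state to sit close to the middle of the path. At such a point the bonds to N9 should be partly made and partly broken to a similar degree. The forecaster expected N9-C1 and N9-C6 to stretch to comparable lengths. It assumed only weak stabilisation in the complex of the two partners, and it concluded that the barrier from that complex should be that of a hard four-center exchange tempered by the lone pairs.

Now to the computed saddle point. Look at the bond that N9 makes to C1: the calculation has N9-C1 at 1.37 Å at the product end of the path and N9-C1 at 1.96 Å at the transition state. The forecast of 1.95 Å for N9-C1 was 0.01 Å too short, which counts as a hit. The bond between N9 and C6 shows N9-C6 at 1.38 Å at the reactant end of the path and N9-C6 at 1.78 Å at the transition state. The forecast of 1.90 Å for N9-C6 was 0.12 Å too long, which counts as a hit. For the other pair of ring bonds, the optimised structure has C6-N4 at 1.50 Å and C1-N4 at 1.51 Å.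

Lengths are one measure and bond orders another, and the bond orders are of Wiberg's kind, in the IAO basis and the charges are IAO charges. How far has each bond come? N9-C1 stands at 33% of its change in bond order at the transition state, and N9-C6 stands at 53% of its change in bond order. C6-N4 stands at 78% of its change in bond order, and C1-N4 stands at 24% of its change in bond order. Over the whole ring, the four forming and breaking bonds have made 47% of their change in bond order on average. The blind forecast that the transition state would be central holds: the transition state is central. The path runs in one stage, and at the transition state, C6-N4 is further along than N9-C6.

The motion across the saddle point is worth a look too. The transition state carries a single imaginary frequency of 414i cm-1. In that mode, N9-C6 makes up 53% of the stretching of the four forming and breaking bonds in the imaginary mode, and N9-C1 makes up 39% of the stretching of the four forming and breaking bonds in the imaginary mode. Charge moves between the partners as well: partner A has given up 0.25 e of charge at the transition state, and partner B has taken up 0.25 e of charge at the transition state.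

Now the energetic side of the step. Energies are given in electronic energy at B3LYP-D3(BJ)/def2-SVP in the gas phase, unless something else is named, and a barrier is counted from the complex of the two partners. For the whole step, the calculation comes out with a -4.2 kcal/mol reaction energy in electronic energy between the minima at the two ends of the path at B3LYP-D3(BJ)/def2-SVP in the gas phase. At this level and between these minima, the step is more downhill than the forecaster's guess of two roughly balanced sides. How much energy goes into reshaping the two partners, and what does their contact give in return? The 18.3 kcal/mol of electronic energy to distort partner A, the 80.5 kcal/mol of electronic energy to distort partner B and the electronic interaction energy of -32.7 kcal/mol between them add up to the barrier of 66.1 kcal/mol in electronic energy above the separated molecules at B3LYP-D3(BJ)/def2-SVP in the gas phase.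

That leaves the height of the climb from the complex. The step carries a barrier in electronic energy above the complex of the two partners at B3LYP-D3(BJ)/def2-SVP in the gas phase that comes to 70.7 kcal/mol. Keep basis-set superposition in mind: with a double-zeta basis, partners that sit close use each other's basis functions, so the complex and the saddle point both come out a few kcal/mol too low relative to the separated molecules. The blind forecast of 44.0 kcal/mol for the barrier in electronic energy above the complex of the two partners at B3LYP-D3(BJ)/def2-SVP in the gas phase was 26.7 kcal/mol too low.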